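The ring of atoms in which the bonds change can be read off the labels of `CC(=O)O/[CH:6]=[CH:1]/[CH:2]=[CH2:8].c1coc(C[CH:3]=[O:5])c1>>CC(=O)O[C@@H:6]1[CH:1]=[CH:2][CH2:8][O:5][C@H:3]1Cc1ccco1`. Going round it, the atoms are C6, C1, C2, C8, O5 and C3, and at the saddle point these reacting atoms form a ring of six atoms; the shape there is exo.

As drawn, from left to right, this step is a hetero-Diels-Alder reaction of a diene with a heterodienophile.

Which bonds change in the drawing? C6-C3 forms and C8-O5 forms, and these two new bonds close the six-membered ring of the product. C3-O5 drops to a single bond. C6-C1 and C2-C8 drop to single bonds, and C1-C2 rises to a double bond.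

Where do the structures of this step come from? The saddle point and the minima on both sides were optimised at B3LYP-D3(BJ)/def2-SVP in the gas phase; every other level here is a single point on those geometries.

How high is the barrier at each level? Unless something else is named, an energy here is an electronic energy at B3LYP-D3(BJ)/def2-SVP in the gas phase and a barrier is counted from the separated molecules. On the optimised structures the calculation gives a 19.0 kcal/mol barrier in electronic energy above the separated molecules at B3LYP-D3(BJ)/def2-SVP in the gas phase. Next comes a 30.5 kcal/mol barrier in electronic energy above the separated molecules at B3LYP/def2-SVP//B3LYP-D3(BJ)/def2-SVP in the gas phase. Then there is a 22.6 kcal/mol barrier in electronic energy above the separated molecules at ωB97X-D/def2-SVP//B3LYP-D3(BJ)/def2-SVP in the gas phase. A series of three levels opens with a 20.7 kcal/mol barrier in electronic energy above the separated molecules at M06-2X/6-31G(d)//B3LYP-D3(BJ)/def2-SVP in the gas phase. The series continues with a 23.3 kcal/mol barrier in electronic energy above the separated molecules at M06-2X/6-311+G(d,p)//B3LYP-D3(BJ)/def2-SVP in the gas phase. It closes with a 25.2 kcal/mol barrier in electronic energy above the separated molecules at M06-2X/def2-TZVP//B3LYP-D3(BJ)/def2-SVP in the gas phase.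

What separates the two ends of the path, product against reactants? Taking the levels in the same order, the calculation has a reaction energy that comes to -28.3 kcal/mol in electronic energy between the separate, relaxed molecules of the two sides at B3LYP-D3(BJ)/def2-SVP in the gas phase. Next stands a reaction energy that comes to -17.8 kcal/mol in electronic energy between the separate, relaxed molecules of the two sides at B3LYP/def2-SVP//B3LYP-D3(BJ)/def2-SVP in the gas phase. Then comes a reaction energy that comes to -34.0 kcal/mol in electronic energy between the separate, relaxed molecules of the two sides at ωB97X-D/def2-SVP//B3LYP-D3(BJ)/def2-SVP in the gas phase. The series of three opens with a reaction energy that comes to -35.0 kcal/mol in electronic energy between the separate, relaxed molecules of the two sides at M06-2X/6-31G(d)//B3LYP-D3(BJ)/def2-SVP in the gas phase. It continues with a reaction energy that comes to -31.0 kcal/mol in electronic energy between the separate, relaxed molecules of the two sides at M06-2X/6-311+G(d,p)//B3LYP-D3(BJ)/def2-SVP in the gas phase. It closes with a reaction energy that comes to -29.2 kcal/mol in electronic energy between the separate, relaxed molecules of the two sides at M06-2X/def2-TZVP//B3LYP-D3(BJ)/def2-SVP in the gas phase.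

How far does the barrier at each level stand from the one at the level of the optimisation? Set against B3LYP-D3(BJ)/def2-SVP, B3LYP/def2-SVP//B3LYP-D3(BJ)/def2-SVP raises the barrier, counted from the separated molecules, by 11.5 kcal/mol; both barriers are in electronic energy in the gas phase. Next, set against B3LYP-D3(BJ)/def2-SVP, ωB97X-D/def2-SVP//B3LYP-D3(BJ)/def2-SVP raises the barrier, counted from the separated molecules, by 3.6 kcal/mol; both barriers are in electronic energy in the gas phase. For the series of three, set against B3LYP-D3(BJ)/def2-SVP, M06-2X/6-31G(d)//B3LYP-D3(BJ)/def2-SVP raises the barrier, counted from the separated molecules, by 1.7 kcal/mol; both barriers are in electronic energy in the gas phase. Then, set against B3LYP-D3(BJ)/def2-SVP, M06-2X/6-311+G(d,p)//B3LYP-D3(BJ)/def2-SVP raises the barrier, counted from the separated molecules, by 4.3 kcal/mol; both barriers are in electronic energy in the gas phase. Finally, set against B3LYP-D3(BJ)/def2-SVP, M06-2X/def2-TZVP//B3LYP-D3(BJ)/def2-SVP raises the barrier, counted from the separated molecules, by 6.2 kcal/mol; both barriers are in electronic energy in the gas phase.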